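In `C[C:3](=[O:8])[N-:7][N+:5]#[C:4]c1cccc(F)c1>>C[c:3]1[o:8][c:4](-c2cccc(F)c2)[n:5][n:7]1`, which bonds have to be made and broken, and what barrier does the calculation give?

C4-O8 is the bond to be made; N7-C3, C4-N5 and C3-O8 change order, and each of those three pairs of atoms stays bonded.

As drawn, from left to right, this step is a ring closure of an N-acyl nitrile imine to a 1,3,4-oxadiazole.

Start with the reactant, `C[C:3](=[O:8])[N-:7][N+:5]#[C:4]c1cccc(F)c1`, which is an open chain. A methyl group stands on C3, and C3 carries a double bond to O8 and a single bond to N7, so C3 and O8 belong to an acetyl group on N7. N7 bears the formal negative charge and is joined by a single bond to N5. N5 bears the formal positive charge and is joined by a triple bond to C4. C4 is also bonded to a phenyl ring, and that ring carries a fluorine meta to the ring atom bonded to C4. Read along the chain, the atoms run O8, C3, N7, N5, C4, so the two ends of this row are O8 and C4.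

Now the changes, one bond at a time. C4-O8 forms, and this new bond joins the two ends of the row. C3-O8 drops to a single bond. N7-C3 rises to a double bond. C4-N5 goes from the triple bond of the reactant to a double bond.

The product, `C[c:3]1[n:7][n:5][c:4](-c2cccc(F)c2)[o:8]1`, is a neutral five-membered ring with O8 between C3 and C4; C3 keeps its methyl group and C4 its fluorophenyl group.

Both barriers are electronic energies in the gas phase, counted from the reactant at its lowest located minimum, on geometries from B3LYP-D3(BJ)/def2-SVP.

7.6 kcal/mol at M06-2X/def2-TZVP, 4.4 kcal/mol at ωB97M-V/def2-TZVP: this step's barrier moves by -3.2 kcal/mol between the two.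

Among the 97 steps of its class computed alike the median move is -3.2 kcal/mol; between -3.4 kcal/mol and -3.1 kcal/mol lie eight of ten: this step lies inside that span.

The barrier at M06-2X/def2-TZVP with the class's median added came within 0.2 kcal/mol of the barrier at ωB97M-V/def2-TZVP in eight of ten or more of these steps: allow for as much on a next step of the class.

For this step the sum is 4.4 kcal/mol and the barrier at ωB97M-V/def2-TZVP 4.4 kcal/mol: 0.0 kcal/mol apart, within the allowance; taken as it is, the barrier at M06-2X/def2-TZVP misses that at ωB97M-V/def2-TZVP by 3.2 kcal/mol; this step is one of the 97 steps counted.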